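The ring in which the bonds change is the ring of five reacting atoms at the saddle point of `c1ccc(C/[CH:8]=[S+:5]/[O-:3])cc1.FC(F)(F)[C:4]#[CH:6]>>FC(F)(F)[C:4]1=[CH:6][O:3][S:5][C@@H:8]1Cc1ccccc1`. Its members are C8, S5 and O3 of the one molecule and C4 and C6 of the other. The step drawn here, read from left to right, is a 1,3-dipolar cycloaddition of a sulfine (a thiocarbonyl oxide) to an alkyne.

On the left stands the sulfine `[O-:3]/[S+:5]=[CH:8]/Cc1ccccc1`, with a benzyl group on C8, a formal positive charge on S5 and a formal negative charge on O3. Its partner `[CH:6]#[C:4]C(F)(F)F` has the trifluoromethyl group on C4 and a hydrogen on C6. Read across the arrow, the structures show two new bonds: C8-C4 forms and O3-C6 forms. C8-S5 drops to a single bond, and C4-C6 drops to a double bond. The product `FC(F)(F)[C:4]1=[CH:6][O:3][S:5][C@@H:8]1Cc1ccccc1` is a ring of five atoms with sulfur and oxygen side by side, the trifluoromethyl group on C4 and the benzyl group on C8.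

The saddle point and the minima on both sides were optimised at B3LYP-D3(BJ)/def2-SVP in the gas phase; each further level named below is a single point on those geometries. How high is the barrier to this step, what is the reaction energy, and by how much do these numbers differ from one level to the next?

The level is B3LYP-D3(BJ)/def2-SVP in the gas phase and the energies are given in electronic energy, unless something else is named; a barrier is counted from the separated molecules. The geometry's own level serves as the reference, with a barrier in electronic energy above the separated molecules at B3LYP-D3(BJ)/def2-SVP in the gas phase that comes to 4.9 kcal/mol. For the step as a whole, the calculation has a -75.2 kcal/mol reaction energy in electronic energy between the separate, relaxed molecules of the two sides at B3LYP-D3(BJ)/def2-SVP in the gas phase.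

One level keeps the basis set of the geometry's level and changes the functional. On those geometries, the calculation yields a barrier in electronic energy above the separated molecules at PBE0-D3(BJ)/def2-SVP//B3LYP-D3(BJ)/def2-SVP in the gas phase that comes to 4.7 kcal/mol. Alongside it stands a -82.2 kcal/mol reaction energy in electronic energy between the separate, relaxed molecules of the two sides at PBE0-D3(BJ)/def2-SVP//B3LYP-D3(BJ)/def2-SVP in the gas phase. Going from B3LYP-D3(BJ)/def2-SVP to PBE0-D3(BJ)/def2-SVP//B3LYP-D3(BJ)/def2-SVP, in electronic energy in the gas phase, moves the barrier, counted from the separated molecules, by 0.2 kcal/mol, which counts as about the same.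

Two further levels share a basis set. The first of this pair returns a barrier in electronic energy above the separated molecules at B3LYP/6-31G(d)//B3LYP-D3(BJ)/def2-SVP in the gas phase that comes to 12.4 kcal/mol. Its counterpart for the whole step is a -65.9 kcal/mol reaction energy in electronic energy between the separate, relaxed molecules of the two sides at B3LYP/6-31G(d)//B3LYP-D3(BJ)/def2-SVP in the gas phase. Going from B3LYP-D3(BJ)/def2-SVP to B3LYP/6-31G(d)//B3LYP-D3(BJ)/def2-SVP, in electronic energy in the gas phase, raises the barrier, counted from the separated molecules, by 7.5 kcal/mol. The second of the pair returns a barrier in electronic energy above the separated molecules at M06-2X/6-31G(d)//B3LYP-D3(BJ)/def2-SVP in the gas phase that comes to 8.2 kcal/mol. For the whole step it has a -78.5 kcal/mol reaction energy in electronic energy between the separate, relaxed molecules of the two sides at M06-2X/6-31G(d)//B3LYP-D3(BJ)/def2-SVP in the gas phase. Going from B3LYP-D3(BJ)/def2-SVP to M06-2X/6-31G(d)//B3LYP-D3(BJ)/def2-SVP, in electronic energy in the gas phase, raises the barrier, counted from the separated molecules, by 3.3 kcal/mol.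

One level remains, with a basis set of its own. On the same geometries, it yields a barrier in electronic energy above the separated molecules at ωB97M-V/def2-TZVP//B3LYP-D3(BJ)/def2-SVP in the gas phase that comes to 15.8 kcal/mol. Beside that barrier stands a -61.2 kcal/mol reaction energy in electronic energy between the separate, relaxed molecules of the two sides at ωB97M-V/def2-TZVP//B3LYP-D3(BJ)/def2-SVP in the gas phase. Going from B3LYP-D3(BJ)/def2-SVP to ωB97M-V/def2-TZVP//B3LYP-D3(BJ)/def2-SVP, in electronic energy in the gas phase, raises the barrier, counted from the separated molecules, by 10.9 kcal/mol.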